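I start from the drawing: `COC(=O)[CH:9]=[N+:7]=[N-:6].CCOC(=O)C[C:4]#[CH:3]>>CCOC(=O)C[C:4]1=[CH:3][N:6]=[N:7][C@H:9]1C(=O)OC`. The forecaster pictured a dipole with C9 and N6 as its two ends. As drawn, from left to right, this step is a 1,3-dipolar cycloaddition of a diazo compound to an alkyne. Partner A is `COC(=O)[CH:9]=[N+:7]=[N-:6]`, which bears N6, N7 and C9, and partner B is `[CH:3]#[C:4]CC(=O)OCC`, which bears C3 and C4.

I read the drawing before anything else. C9 carries an ester group directly. C4 carries a methylene group, and the ethyl ester group sits behind that methylene. C3 carries only a hydrogen. Two bonds form, C9-C4 and N6-C3. C9-N7 drops to a single bond. C4-C3 drops to a double bond. A ring of five atoms closes through C9, N7, N6, C3 and C4. That is the bookkeeping, and I move on.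

Now the barrier. The forecaster argued that the ester group on C9 would withdraw electron density from the dipole. That should make C9 a weaker nucleophile and should raise the barrier somewhat. The forecaster judged the alkyne nearly unpolarized because a methylene spacer kept its ester group away. The forecaster concluded that the carbon of the dipole would mainly drive the reaction. A single figure for the barrier was guessed from these points.

Next, the geometry. The forecaster expected an asynchronous transition state. C9 should attack as the nucleophilic end. C9-C4 was expected to form first, and N6-C3 would lag. It guessed a distance for each bond, with N6-C3 the longer one. The forecaster reasoned that a strongly exothermic ring closure with long forming distances should place the transition state early.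

That is the whole forecast. I turn to the calculation and take one question at a time. The level is ωB97M-V/def2-TZVP//B3LYP-D3(BJ)/def2-SVP in the gas phase, the energies are given in enthalpy and a barrier is counted from the separated molecules, unless something else is named.

I begin with the frontier orbitals of the separate molecules. Partner A offers the HOMO of partner A at -6.8 eV at B3LYP-D3(BJ)/def2-SVP and the LUMO of partner A at -2.0 eV at B3LYP-D3(BJ)/def2-SVP. Partner B offers the HOMO of partner B at -7.5 eV at B3LYP-D3(BJ)/def2-SVP and the LUMO of partner B at 0.1 eV at B3LYP-D3(BJ)/def2-SVP. The gap from the HOMO of partner B to the LUMO of partner A at B3LYP-D3(BJ)/def2-SVP, 5.4 eV, is smaller than the gap from the HOMO of partner A to the LUMO of partner B at B3LYP-D3(BJ)/def2-SVP, 6.9 eV.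

Now the energies. Over the whole step the calculation gives a reaction energy of -48.6 kcal/mol at ωB97M-V/def2-TZVP//B3LYP-D3(BJ)/def2-SVP in the gas phase, in enthalpy, between the separate, relaxed molecules of the two sides. The climb to the saddle point comes out as a 17.1 kcal/mol barrier at ωB97M-V/def2-TZVP//B3LYP-D3(BJ)/def2-SVP in the gas phase, in enthalpy, above the separated molecules. The blind forecast of 20.0 kcal/mol for the barrier in enthalpy above the separated molecules at ωB97M-V/def2-TZVP//B3LYP-D3(BJ)/def2-SVP in the gas phase was 2.9 kcal/mol too high.

What does the path look like? The path runs in one stage. The saddle point has a single imaginary frequency of 490i cm-1. The reacting atoms form a ring of five atoms there, and the carbonyl group on C9 is s-trans.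

I take the distances one bond at a time. The optimised structure has C9-C4 measuring 2.25 Å at the transition state. The forecast of 2.25 Å for C9-C4 was exactly right, which counts as a hit. The bond at the other end of the dipole shows N6-C3 measuring 2.21 Å. The forecast of 2.45 Å for N6-C3 was 0.24 Å too long. The ring of the product ends up with C9-C4 measuring 1.49 Å at the product end of the path and N6-C3 measuring 1.42 Å.

Last comes the question of how far the bonds have travelled. By bond order is meant the Wiberg bond order in the IAO basis, by charge the IAO charge, at B3LYP-D3(BJ)/def2-SVP. The bond order of C9-C4 at the transition state, 0.30, and that of N6-C3, 0.31, are about the same. The bonds of the two partners stand at a bond order of 1.25 for C9-N7 at the transition state, a bond order of 2.53 for C4-C3 and a bond order of 2.30 for N7-N6. I look at the motion across the saddle point too. C9-C4 makes up 58% of the stretching of the two forming bonds in the imaginary mode, and N6-C3 makes up 42% of the stretching of the two forming bonds in the imaginary mode. Then I look at progress. C9-C4 stands at 30% of its change in bond order at the transition state, and N6-C3 stands at 28% of its change in bond order. On average the two forming bonds stand at 29% of their change in bond order. The blind forecast that the transition state would be early holds: the transition state is early.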